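The step as drawn is `C[N+:7](=[CH2:6])[N-:3]C(=O)C(F)(F)F.C=CC[CH:8]=[CH2:9]>>C=CC[C@H:8]1[CH2:6][N:7](C)[N:3](C(=O)C(F)(F)F)[CH2:9]1`. On the left, N7 carries a formal positive charge, a methyl group and a double bond to the methylene end C6. Its neighbour N3 carries a formal negative charge and the trifluoroacetyl group. In the other partner, C9 is a terminal methylene end, and C8 bears the allyl group, whose own carbon-carbon double bond stands unchanged on both sides of the arrow. The new bonds are C6-C8 and N3-C9, while C6-N7 drops to a single bond and C8-C9 drops to a single bond. The product carries a five-membered ring with both nitrogen atoms side by side in it. The methyl group and the trifluoroacetyl group stay on their nitrogen atoms, and the allyl group stays on its carbon.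

As drawn, from left to right, this step is a 1,3-dipolar cycloaddition of an azomethine imine to an alkene.

The saddle point treated here has the exo shape. What could be said of the energies from these structures alone? The forecaster reasoned that the trifluoroacetyl group on N3 would lower the orbital energies of the dipole. It reasoned that the dipole would then act as the electrophilic partner and the alkene as the nucleophile. The forecaster thought that an allyl substituent alone would give only a moderate electronic match. It judged that the barrier should be somewhat above that of electron-rich partners. The forecaster reasoned that trading two pi bonds for two sigma bonds should make the step downhill; it thought that losing the conjugation between N3 and the carbonyl would reduce the energy released somewhat, but it was mistaken in taking that conjugation to be lost, since N3 stays conjugated with the carbonyl as a neutral amide-type nitrogen.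

Here the level is ωB97M-V/def2-TZVP//B3LYP-D3(BJ)/def2-SVP in the gas phase, energies are told in electronic energy and a barrier is measured from the separated molecules, save where something else is named. The first number to settle is the bare electronic barrier. The calculation gives an 11.8 kcal/mol barrier at ωB97M-V/def2-TZVP//B3LYP-D3(BJ)/def2-SVP in the gas phase, in electronic energy, above the separated molecules. The blind forecast of 18.0 kcal/mol for the barrier in electronic energy above the separated molecules at ωB97M-V/def2-TZVP//B3LYP-D3(BJ)/def2-SVP in the gas phase lies 6.2 kcal/mol over the calculated value.

From this starting point, the kinds of energy follow one another. The zero-point correction yields a 13.2 kcal/mol barrier at ωB97M-V/def2-TZVP//B3LYP-D3(BJ)/def2-SVP in the gas phase, in electronic energy with zero-point energy, above the separated molecules. The enthalpy comes out as a 12.6 kcal/mol barrier at ωB97M-V/def2-TZVP//B3LYP-D3(BJ)/def2-SVP in the gas phase, in enthalpy, above the separated molecules. The free energy of activation is the difference in free energy between the saddle point and the separated molecules, the quantity that enters the rate of the step. The harmonic treatment shows a 26.3 kcal/mol barrier at ωB97M-V/def2-TZVP//B3LYP-D3(BJ)/def2-SVP in the gas phase, in free energy (harmonic, 1 atm), above the separated molecules. A different handling of the low modes yields a 26.8 kcal/mol barrier at ωB97M-V/def2-TZVP//B3LYP-D3(BJ)/def2-SVP in the gas phase, in free energy (low modes after Grimme, 1 atm), above the separated molecules. The change of standard state brings a 24.4 kcal/mol barrier at ωB97M-V/def2-TZVP//B3LYP-D3(BJ)/def2-SVP in the gas phase, in free energy (harmonic, 1 M), above the separated molecules and a 24.9 kcal/mol barrier at ωB97M-V/def2-TZVP//B3LYP-D3(BJ)/def2-SVP in the gas phase, in free energy (low modes after Grimme, 1 M), above the separated molecules.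

The discussion now returns to the bare electronic energy, and the method of evaluation is what varies. Keeping the structures of the saddle point and of the minima on both sides as B3LYP-D3(BJ)/def2-SVP gave them, the barrier in electronic energy above the separated molecules in the gas phase is 5.5 kcal/mol at B3LYP-D3(BJ)/def2-SVP, 10.6 kcal/mol at ωB97X-D/6-311+G(d,p), 8.6 kcal/mol at ωB97X-D/def2-SVP and 11.8 kcal/mol at ωB97M-V/def2-TZVP. Going from B3LYP-D3(BJ)/def2-SVP to ωB97X-D/def2-SVP//B3LYP-D3(BJ)/def2-SVP, in electronic energy in the gas phase, raises the barrier, counted from the separated molecules, by 3.1 kcal/mol. Next, going from B3LYP-D3(BJ)/def2-SVP to ωB97X-D/6-311+G(d,p)//B3LYP-D3(BJ)/def2-SVP, in electronic energy in the gas phase, raises the barrier, counted from the separated molecules, by 5.1 kcal/mol.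

The surroundings are the last choice, and the calculation treats two solvents, each with two continuum models. Going from the gas phase to a conductor-like polarizable continuum model of toluene at B3LYP-D3(BJ)/def2-SVP, in electronic energy, raises the barrier, counted from the separated molecules, by 1.4 kcal/mol, and going from the gas phase to the SMD (solvation model based on density) continuum model of toluene at B3LYP-D3(BJ)/def2-SVP, in electronic energy, moves the barrier, counted from the separated molecules, by 0.8 kcal/mol: the two values count as about the same. In turn, going from the gas phase to a conductor-like polarizable continuum model of acetonitrile at B3LYP-D3(BJ)/def2-SVP, in electronic energy, raises the barrier, counted from the separated molecules, by 2.4 kcal/mol, and going from the gas phase to the SMD (solvation model based on density) continuum model of acetonitrile at B3LYP-D3(BJ)/def2-SVP, in electronic energy, raises the barrier, counted from the separated molecules, by 1.8 kcal/mol.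

What remains is where the step leads, the closed ring. The step closes with a reaction energy of -44.1 kcal/mol at ωB97M-V/def2-TZVP//B3LYP-D3(BJ)/def2-SVP in the gas phase, in electronic energy, between the minima at the two ends of the path. Beside it stands a reaction energy of -41.3 kcal/mol at B3LYP-D3(BJ)/def2-SVP in the gas phase, in electronic energy, between the minima at the two ends of the path. The same step has a reaction energy of -46.2 kcal/mol at ωB97M-V/def2-TZVP//B3LYP-D3(BJ)/def2-SVP in the gas phase, in electronic energy, between the separate, relaxed molecules of the two sides. As for the energy of the whole step, the blind forecast of -31.0 kcal/mol for the reaction energy in electronic energy between the separate, relaxed molecules of the two sides at ωB97M-V/def2-TZVP//B3LYP-D3(BJ)/def2-SVP in the gas phase lies 15.2 kcal/mol over the calculated value.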